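In `[CH:2]#[N+:8][NH-:7].C1C[CH:1]=[C:4](C2OCCO2)C1>>C1C[C@H:1]2[CH:2]=[N:8][NH:7][C@@:4]2(C2OCCO2)C1`, the alkene carbon C4 bears the cyclic acetal group, and its ring neighbour C1 bears one hydrogen. In the other partner, N8 stands between C2 and N7, and each of these two ends bears one hydrogen. The step drawn here, read from left to right, is a 1,3-dipolar cycloaddition of a nitrile imine to an alkene. Two bonds form, C2-C1 and N7-C4, while C1-C4 drops to a single bond and C2-N8 drops from a triple to a double bond. The atoms C1, C2, N8, N7 and C4 close a five-membered ring on the cyclopentane ring.

The forecaster reasoned that the dipole should react readily, with small distortion energy and a narrow frontier gap. The forecaster judged that the acetal group should bring no electronic activation. The forecaster expected a penalty at C4 and a loss of ring freedom on pyramidalization of C1 and C4. The barrier was thus expected to sit above that of an unsubstituted alkene. The forecaster reasoned that the step should be strongly downhill as pi bonds give way to sigma bonds. It expected the fused ring system and the quaternary centre to trim this slightly.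

For all that follows, unless the sentence names something else, read every energy as electronic energy at ωB97M-V/def2-TZVP on geometries from B3LYP-D3(BJ)/def2-SVP in the gas phase and every barrier as measured from the separated molecules. The calculation finds a 6.6 kcal/mol barrier at ωB97M-V/def2-TZVP//B3LYP-D3(BJ)/def2-SVP in the gas phase, in electronic energy, above the separated molecules. The blind forecast of 12.0 kcal/mol for the barrier in electronic energy above the separated molecules at ωB97M-V/def2-TZVP//B3LYP-D3(BJ)/def2-SVP in the gas phase proved 5.4 kcal/mol too high.

The same saddle point can be quoted in other kinds of energy. Zero-point energy brings an 8.0 kcal/mol barrier at ωB97M-V/def2-TZVP//B3LYP-D3(BJ)/def2-SVP in the gas phase, in electronic energy with zero-point energy, above the separated molecules. Enthalpy comes in with a 7.3 kcal/mol barrier at ωB97M-V/def2-TZVP//B3LYP-D3(BJ)/def2-SVP in the gas phase, in enthalpy, above the separated molecules. The move to free energy yields a 20.1 kcal/mol barrier at ωB97M-V/def2-TZVP//B3LYP-D3(BJ)/def2-SVP in the gas phase, in free energy (harmonic, 1 atm), above the separated molecules. The treatment of low modes after Grimme gives each vibration an entropy between that of a harmonic oscillator and that of a free rotor, closer to the rotor the softer the vibration, while zero-point energy and enthalpy stay harmonic. That treatment leads to a 20.3 kcal/mol barrier at ωB97M-V/def2-TZVP//B3LYP-D3(BJ)/def2-SVP in the gas phase, in free energy (low modes after Grimme, 1 atm), above the separated molecules. A change of standard state gives an 18.2 kcal/mol barrier at ωB97M-V/def2-TZVP//B3LYP-D3(BJ)/def2-SVP in the gas phase, in free energy (harmonic, 1 M), above the separated molecules. The low-mode treatment on that standard state yields an 18.4 kcal/mol barrier at ωB97M-V/def2-TZVP//B3LYP-D3(BJ)/def2-SVP in the gas phase, in free energy (low modes after Grimme, 1 M), above the separated molecules.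

The count can also start from the complex that the two partners form. That zero brings a 12.6 kcal/mol barrier at ωB97M-V/def2-TZVP//B3LYP-D3(BJ)/def2-SVP in the gas phase, in electronic energy, above the complex of the two partners. Its free-energy counterpart is a 15.5 kcal/mol barrier at ωB97M-V/def2-TZVP//B3LYP-D3(BJ)/def2-SVP in the gas phase, in free energy (harmonic, 1 atm), above the complex of the two partners.

The step leads to a reaction energy of -72.3 kcal/mol at ωB97M-V/def2-TZVP//B3LYP-D3(BJ)/def2-SVP in the gas phase, in electronic energy, between the separate, relaxed molecules of the two sides. The blind forecast of -50.0 kcal/mol for the reaction energy in electronic energy between the separate, relaxed molecules of the two sides at ωB97M-V/def2-TZVP//B3LYP-D3(BJ)/def2-SVP in the gas phase proved 22.3 kcal/mol too high. The calculation also holds a reaction energy of -65.2 kcal/mol at ωB97M-V/def2-TZVP//B3LYP-D3(BJ)/def2-SVP in the gas phase, in electronic energy, between the minima at the two ends of the path. Alongside it stands a reaction energy of -57.5 kcal/mol at B3LYP-D3(BJ)/def2-SVP in the gas phase, in electronic energy, between the minima at the two ends of the path.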